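Here is the step as drawn: `Brc1ccc([C:7]2=[CH:8][CH:1]=[CH:9][C@H:4]2[SiH3:6])cc1>>Brc1ccc([C:7]2=[CH:4][C@H:9]([SiH3:6])[CH:1]=[CH:8]2)cc1`.

The reactant holds a five-membered carbon ring. Going round it, the atoms are C7, C8, C1, C9 and C4. C4 is the one saturated ring carbon: it bears the silyl group, with its silicon labelled Si6, and one hydrogen. Its two ring neighbours are C7 and C9. C7 bears the para-bromophenyl group, and C9 bears one hydrogen. So the silyl group sits beside the aryl-bearing carbon on one side and beside a ring carbon that holds only a hydrogen on the other. The ring has two drawn double bonds, C7-C8 and C1-C9, and the single bond C1-C8 joins them.

As drawn, from left to right, this step is a [1,5]-sigmatropic shift of a silyl group around a cyclopentadiene ring.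

What must change across the arrow? Si6-C9 forms and Si6-C4 breaks. C4-C7 rises to a double bond, and C1-C8 rises to a double bond as well. C9-C1 drops to a single bond, and C8-C7 drops to a single bond. No ring bond breaks, and the ring keeps its five carbons. The bromophenyl group stays on C7 on both sides of the arrow, and C8 and C1 each keep their one hydrogen. In the product, C4 stands between C7 and C9, so the silicon-bearing carbon is no longer a neighbour of the aryl-bearing carbon.

What would the structures alone lead one to expect? The forecaster reasoned that the large and diffuse valence orbitals of silicon would bridge C4 and C9 comfortably. It thought that the long and weak carbon-silicon bond would cost little to stretch. The barrier should then be easy to pass. The forecaster argued that reactant and product should lie close in energy. It concluded that the transition state should then stand midway between them. The forecaster pictured one synchronous event in a single stage, and it expected neither bond to silicon to run in front of the other. It guessed a definite figure for the barrier.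

Now the path, from the reactant end onward. In what comes, energies are given in electronic energy at B3LYP-D3(BJ)/def2-SVP in the gas phase, unless something else is named, and a barrier is counted from the minimum at the reactant end of the path. In the same way, by bond order is meant the Wiberg bond order in the IAO basis, by charge the IAO charge.

What is there to see on the climb? The atoms to watch are Si6, C4 and C9, with the two distances from silicon to these ring carbons. 24% into the stretch of the path in which the bonds change, the electronic energy at B3LYP-D3(BJ)/def2-SVP in the gas phase stands at 9.4 kcal/mol above the minimum at the reactant end of the path; Si6-C9 is 2.35 Å long (bond order 0.17), Si6-C4 is 1.99 Å long (0.70).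

Where does the transition state lie? The transition state comes at 45% of the stretch of the path in which the bonds change. And what do the two bonds to silicon look like there? 45% into the stretch of the path in which the bonds change, the electronic energy at B3LYP-D3(BJ)/def2-SVP in the gas phase stands at 14.7 kcal/mol above the minimum at the reactant end of the path; Si6-C9 is 2.14 Å long (bond order 0.45), Si6-C4 is 2.16 Å long (0.42).

How high is that saddle point? The climb to it is a barrier in electronic energy above the minimum at the reactant end of the path at B3LYP-D3(BJ)/def2-SVP in the gas phase that comes to 14.7 kcal/mol. Beside it stands a barrier in electronic energy above the minimum at the reactant end of the path at ωB97M-V/def2-TZVP//B3LYP-D3(BJ)/def2-SVP in the gas phase that comes to 12.6 kcal/mol. The blind forecast of 13.0 kcal/mol for the barrier in electronic energy above the minimum at the reactant end of the path at B3LYP-D3(BJ)/def2-SVP in the gas phase was 1.7 kcal/mol too low, which counts as a hit.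

Its position on the path comes next. The blind forecast that the transition state would be central holds: judged by how far the bond changes have come, the transition state is central.

Do the two bonds to silicon change together, or one after the other? Si6-C9 is half changed at 44% of the stretch of the path in which the bonds change, and Si6-C4 is half changed at 44% of that stretch. The blind forecast that the two bonds would change together along the path is left without a verdict here.

How many stages does the path have? The forecast that the path would run in one stage holds: the path runs in one stage.

What is left to see beyond the saddle point? Silicon and its two ring carbons remain the atoms to look at. 76% into the stretch of the path in which the bonds change, the electronic energy at B3LYP-D3(BJ)/def2-SVP in the gas phase stands at 7.7 kcal/mol above the minimum at the reactant end of the path; Si6-C9 is 1.96 Å long (bond order 0.74), Si6-C4 is 2.46 Å long (0.11). At 76% of that stretch the path is not yet at its end: the energy there lies 6.0 kcal/mol above the minimum at the product end of the path. The step has a reaction energy in electronic energy between the minima at the two ends of the path at B3LYP-D3(BJ)/def2-SVP in the gas phase that comes to 1.7 kcal/mol.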